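Two bonds have to be made in `CCC[C:8]#[N+:4][S-:6].CCS[CH:9]=[CH2:2]>>CCC[C:8]1=[N:4][S:6][C@H:9](SCC)[CH2:2]1`: C8-C2 and S6-C9. The drawing also takes two bonds down in order: C2-C9 drops to a single bond and C8-N4 drops to a double bond. The step drawn here, read from left to right, is a 1,3-dipolar cycloaddition of a nitrile sulfide to an alkene.

The nitrile sulfide `CCC[C:8]#[N+:4][S-:6]` brings the three-atom chain C8, N4, S6, with a formal positive charge on N4, a formal negative charge on S6 and a propyl chain on C8. The alkene `[CH2:2]=[CH:9]SCC` brings the two atoms C2 and C9: C2 is the methylene end, and C9 carries one hydrogen and the ethylthio group. The pairing as drawn joins C8 to the methylene carbon C2 and S6 to the substituted carbon C9. The opposite pairing of the ends lies outside this calculation. Every atom of the two reactants is found again in `CCC[C:8]1=[N:4][S:6][C@H:9](SCC)[CH2:2]1`, a five-membered ring that holds one nitrogen and one sulfur. The propyl chain and the ethylthio group stay where they are, and C9 becomes a stereocentre.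

Throughout, energies are given in electronic energy at B3LYP-D3(BJ)/def2-SVP in the gas phase, unless something else is named, and a barrier is counted from the complex of the two partners. Further, by bond order is meant the Wiberg bond order in the IAO basis.

Four atoms carry the account from here on: C8 and C2, S6 and C9. How far apart do these pairs stand as the account opens? 1% into the stretch of the path in which the bonds change, the electronic energy at B3LYP-D3(BJ)/def2-SVP in the gas phase stands at 7.4 kcal/mol above the complex of the two partners; C8-C2 is 2.62 Å long (bond order 0.06), S6-C9 is 3.17 Å long (0.05).

Where does the transition state lie? The transition state lies at 27% of the stretch of the path in which the bonds change. Judged by how far the bond changes have come, the transition state is early. How high does it stand? The calculation gives a barrier in electronic energy above the complex of the two partners at B3LYP-D3(BJ)/def2-SVP in the gas phase that comes to 12.2 kcal/mol. Beside it stands a barrier in electronic energy above the complex of the two partners at ωB97M-V/def2-TZVP//B3LYP-D3(BJ)/def2-SVP in the gas phase that comes to 16.8 kcal/mol. How many stages does the path have? The path runs in one stage.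

Beyond the transition state, the same two pairs of atoms are the ones to read: C8 with C2, S6 with C9. 100% into the stretch of the path in which the bonds change, the electronic energy at B3LYP-D3(BJ)/def2-SVP in the gas phase stands at 26.4 kcal/mol below the complex of the two partners; C8-C2 is 1.52 Å long (bond order 0.98), S6-C9 is 2.05 Å long (0.87). At 100% of that stretch the path is not yet at its end: the energy there lies 6.2 kcal/mol above the minimum at the product end of the path. The computed step has a -32.6 kcal/mol reaction energy in electronic energy between the minima at the two ends of the path at B3LYP-D3(BJ)/def2-SVP in the gas phase. On the same geometries the more reliable ωB97M-V/def2-TZVP gives this step a reaction energy of -40.6 kcal/mol.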